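What sits on the reacting atoms? The step as drawn is `Fc1ccc([C:5]#[N+:3][CH2-:8])cc1.C[C:9]#[C:1]c1ccoc1>>C[C:9]1=[C:1](c2ccoc2)[C:5](c2ccc(F)cc2)=[N:3][CH2:8]1`.

The step drawn here, read from left to right, is a 1,3-dipolar cycloaddition of a nitrile ylide to an alkyne.

In the first molecule, C5 carries a para-fluorophenyl group and is triply bonded to N3, which bears a formal positive charge. N3 is also bonded to C8, a methylene end with a formal negative charge. In the alkyne, C9 carries a methyl group, and C1 carries a furan ring, joined through a ring carbon that is not next to the oxygen. Of the four atoms that take up new bonds, C8 alone carries hydrogen, two of them; C1, C5 and C9 carry none.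

Which bonds are new on the product side? Two bonds form. C5-C1 joins the aryl-bearing carbon of the ylide to the furan-bearing carbon of the alkyne, and C8-C9 joins the methylene end to the methyl-bearing carbon of the alkyne. No bond breaks.

What is the molecule on the product side? It is a single neutral molecule built on a five-membered ring of four carbons and one nitrogen, and neither N3 nor C8 bears a formal charge in it.

What becomes of the multiple bonds? C1-C9, triple in the alkyne, is drawn double in the ring. C5 and N3, triply bonded in the ylide, are doubly bonded in the ring. These two double bonds are linked through C5-C1.

Only the level of the energy changes: the geometries are those of B3LYP-D3(BJ)/def2-SVP; reaction energies are differences between the separate, relaxed molecules of the two sides; the energies are electronic, in the gas phase. This step's reaction energy is -88.1 kcal/mol at M06-2X/def2-TZVP and -94.0 kcal/mol at ωB97M-V/def2-TZVP: the reaction energy shifts by -5.9 kcal/mol. Over 296 counted steps of this class, the shift has its median at -4.8 kcal/mol; -5.7 kcal/mol to -4.2 kcal/mol holds eight of ten; this step is among those counted and lies under that span. For a further step of this class, the class's rule gives its reaction energy at ωB97M-V/def2-TZVP as the one at M06-2X/def2-TZVP less 4.8 kcal/mol, give or take 0.9 kcal/mol (how far the span above reaches from its median); the margin is on the shift between the two levels alone, not on how accurate either level is. Applied to this step, the rule turns -88.1 kcal/mol into -92.9 kcal/mol (less 4.8 kcal/mol); at ωB97M-V/def2-TZVP the calculation gives -94.0 kcal/mol, 1.1 kcal/mol away, outside the margin.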